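`C[O:9][C:1](=O)[CH:7](N)[C:6]#N`

At the saddle point the reacting atoms form a ring of four: C1, C7, C6 and O9. The starting molecule is `C[O:9][C:1](=O)[CH:7](N)[C:6]#N`. In it C7 carries an amino group, the cyano carbon C6 and the ester carbonyl carbon C1, and C1 in turn holds the methoxy oxygen O9. The whole change reads `C[O:9][C:1](=O)[CH:7](N)[C:6]#N>>N[CH:7]=[C:1]=O.C[O:9][C:6]#N`. Within the ring, O9-C6 forms, while C7-C6 breaks and C1-O9 breaks. C7-C1, drawn single in the ester, rises to a double bond. The methoxy group thus passes from the carbonyl carbon to the cyano carbon, and two fragments leave: `NC=C=O` and `COC#N`.

The saddle point and the minima on both sides of it were optimised at B3LYP-D3(BJ)/def2-SVP; the other levels discussed are single points on those structures. Three questions are open. How high is the barrier for a step that exchanges four bonds within so small a ring? What does leaving out the dispersion term do to it? What does the change to another functional with another basis set do to it?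

A convention is needed before any energy is quoted: barriers are counted from the minimum at the reactant end of the path; unless something else is named they are given in electronic energy, in the gas phase, at B3LYP-D3(BJ)/def2-SVP.

The shifts come ahead of the barriers. For the level that keeps the basis set, in electronic energy in the gas phase, the change from B3LYP-D3(BJ)/def2-SVP to B3LYP/def2-SVP//B3LYP-D3(BJ)/def2-SVP moves the barrier, counted from the minimum at the reactant end of the path, by 0.7 kcal/mol, which counts as about the same. For the remaining level, in electronic energy in the gas phase, the change from B3LYP-D3(BJ)/def2-SVP to ωB97M-V/def2-TZVP//B3LYP-D3(BJ)/def2-SVP raises the barrier, counted from the minimum at the reactant end of the path, by 2.6 kcal/mol. These statements concern this one saddle point and these levels only.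

As for the barriers themselves, keeping the structures of the saddle point and of the minima on both sides as B3LYP-D3(BJ)/def2-SVP gave them, the barrier in electronic energy above the minimum at the reactant end of the path in the gas phase is 79.9 kcal/mol at B3LYP-D3(BJ)/def2-SVP, 80.6 kcal/mol at B3LYP/def2-SVP and 82.5 kcal/mol at ωB97M-V/def2-TZVP.

The reaction energies belong to a separate question: where do the two fragments lie relative to the ester? The geometry's own level yields a reaction energy of 47.8 kcal/mol in electronic energy between the minima at the two ends of the path at B3LYP-D3(BJ)/def2-SVP in the gas phase. The single points that keep the basis set give a reaction energy of 47.6 kcal/mol in electronic energy between the minima at the two ends of the path at B3LYP/def2-SVP//B3LYP-D3(BJ)/def2-SVP in the gas phase. The remaining single points give a reaction energy of 49.9 kcal/mol in electronic energy between the minima at the two ends of the path at ωB97M-V/def2-TZVP//B3LYP-D3(BJ)/def2-SVP in the gas phase.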